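Notes to self on `N=[C:4]=[N:2][CH2:5]O`. Read the groups first. C5 carries a hydroxyl group and two hydrogens, one of them H5, and it is bonded to N2. N2 is double-bonded to C4, and C4 has a second double bond on its other side, to a terminal nitrogen bearing one hydrogen. So H5 sits on the carbon next to N2, and C4 is the next atom along the chain.

Two channels fork from this one reactant, and C5-H5 breaks in both. Channel 2 is drawn as `N=[C:4]=[N:2][CH2:5]O>>[H]/N=[C:4]1/[NH:2][CH:5]1O`. Here C5-C4 forms, N2-H5 forms and C5-H5 breaks, while N2-C4 drops to a single bond. The product, `[H]/N=[C:4]1/[NH:2][CH:5]1O`, holds a three-membered ring of C4, N2 and C5, with the hydroxyl group on C5 and a double-bonded nitrogen outside the ring on C4. Channel 1 is drawn as `N=[C:4]=[N:2][CH2:5]O>>[H]/N=[CH:4]\[N:2]=[CH:5]\O`. Here C4-H5 forms and C5-H5 breaks, C5-N2 rises to a double bond and N2-C4 drops to a single bond. Its product, `[H]/N=C\N=C\O`, is an open chain.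

The forecaster reasoned that C4 would be a natural acceptor for a hydride-like hydrogen. It thought that the hydroxyl group on C5 would help H5 leave in both channels. The forecaster reasoned that the product of channel 1 would be stabilised by its conjugated chain; it thought that the transition state would borrow some of that. For channel 2 the forecaster expected a compressed C5-N2-C4 angle in the closing ring. It expected that the ring product would lend its transition state little help. The forecaster expected that channel 1 would have the lower barrier and that channel 2 would sit clearly above it.

The level is B3LYP-D3/TZVP in the gas phase and the energies are given in electronic energy, unless something else is named; a barrier is counted from the reactant as the data set optimised it on its own. The energies are the RGD1 data set's own, at B3LYP-D3/TZVP; the set assigned each saddle point to its reaction with a trained classifier and reports no path followed from any of them at a DFT level; bond orders and charges are ours, at B3LYP-D3(BJ)/def2-SVP on the data set's geometries. The blind forecast that channel 1 would have the lower barrier holds: the barrier in electronic energy at B3LYP-D3/TZVP in the gas phase (above the reactant as the data set optimised it on its own) on channel 1, 66.1 kcal/mol, is lower than that on channel 2, 83.1 kcal/mol. On the size of the separation, the blind forecast of 12.0 kcal/mol for the gap by which channel 1 would lie below the other, both barriers taken in electronic energy at B3LYP-D3/TZVP in the gas phase (above the reactant as the data set optimised it on its own), came out 5.0 kcal/mol too small.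

Now the saddle points. In each channel the reacting atoms form a ring of four atoms. How far each bond has changed needs a scale. Bond orders are Wiberg bond orders in the IAO basis, at B3LYP-D3(BJ)/def2-SVP on the data set's geometries.

Take channel 2: its saddle point shows lengths of 1.54 Å for C5-C4 and 1.39 Å for N2-H5 and 1.20 Å for C5-H5 at the transition state of channel 2. The three forming and breaking bonds have made 53% of their change in bond order on average. Set the new carbon-carbon bond beside the two bonds to H5: C5-C4 is further along than N2-H5 at the transition state of channel 2, and at the transition state of channel 2, C5-C4 is further along than C5-H5.

Turning to channel 1, the saddle point has lengths of 1.38 Å for C4-H5 and 1.48 Å for C5-H5 at the transition state of channel 1. There, the two forming and breaking bonds have made 54% of their change in bond order on average.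

Channel 1 has the lower barrier of the two channels told here, and the barrier in electronic energy at B3LYP-D3/TZVP in the gas phase (above the reactant as the data set optimised it on its own) of channel 2 lies 17.0 kcal/mol above that of channel 1.

Next, what sets the two saddle points apart. Side by side, the synchronicity at the transition state of channel 2, 0.67, is smaller than that at the transition state of channel 1, 0.89. The transition state is central in both channels.

The products differ as drawn: channel 2 closes a three-membered ring, and channel 1 gives an open chain. The reaction energy in electronic energy at B3LYP-D3/TZVP in the gas phase (between the molecules of the two sides, each as the data set optimised it on its own) on channel 2, 29.3 kcal/mol, is higher than that on channel 1, -1.3 kcal/mol.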